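Begin with what stays the same on both sides of the step: `[Pd+:5](<-[OH:6][B-:3]1(OCCO1)[c:4]1ccc(cc1)F)([c:1]1c(=O)ccc(cc1)-c1ccc(c(c1OC)OC)OC)<-[P:2](C(C)(C)C)(C)C(C)(C)C>>[Pd:5](<-[OH:6][B:3]1OCCO1)(<-[P:2](C)(C(C)(C)C)C(C)(C)C)([c:4]1ccc(cc1)F)[c:1]1c(ccc(cc1)-c1ccc(OC)c(c1OC)OC)=O`. The tropone ring stays on Pd5 through C1, with its carbonyl beside that carbon and a trimethoxyphenyl ring on its far rim, the glycol ring stays on B3, and O6 stays attached to both Pd5 and B3. As drawn, the step is a transmetalation from a bound boronate. Look at the charges as drawn: Pd5 is positive and B3 negative on the left, and both are neutral on the right. Both geometries and energies stem from a neural network potential named OrbMol v2. What sits on palladium? Pd5 carries di-tert-butylmethylphosphine through P2. C1 and O6 hold two further sites. And what sits on boron? You read C4, O6 and the pair of oxygens of the glycol ring. Which group moves? It is the fluorophenyl ring. C4 leaves B3 for Pd5. Where does that ring sit before the step begins? At the start C4 is bound to B3 and already reaches the fourth site on Pd5. How are the sites arranged? Around Pd5, C4 faces P2 and O6 faces C1 at the top.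

The drawing leaves two questions open. How far has the ring travelled at the top? Pd5-C4 is 2.35 Å at the outset, 2.15 Å at the top and 2.04 Å at the finish. C4-B3 goes from 1.64 Å at the outset to 2.02 Å at the top. And what happens at boron while the ring travels? B3-O6 moves from 1.55 Å at the outset to 1.46 Å at the top and to 1.39 Å at the finish. At the top the total of the angles between the oxygens at B3 comes to 342°; it is 325° at the outset and 360° at the finish. What do the other bonds to palladium do meanwhile? At the outset Pd5-P2 is 2.27 Å, at the top 2.32 Å, at the finish 2.39 Å. Pd5-O6 moves from 2.13 Å at the outset to 2.17 Å at the top. The potential stands in for ωB97M-V/def2-TZVPD. Now turn to the energies, and read them along the same three points. Numbers mean gas-phase electronic energy, counted from the starting minimum. The climb from the outset to the top costs you a barrier of 12.4 kcal/mol. A single starting conformer stands behind the barrier. And the finish? End minus start comes to 0.0 kcal/mol, and the two count as level. This is a single step of the cycle, from a complex treated as already formed.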